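`C/[C:8](=[N:2]\C1CC1)[N-:6][N+:1]#[C:7]c1ccncc1`

A: How high is the barrier of this step, and how far does that number differ from level to level?

B: Start with the groups on the reacting atoms. C8 carries a methyl group, N2 carries a cyclopropyl group, and C7 carries a pyridine ring. N6 bears the formal negative charge and N1 the formal positive charge, and N1 is triply bonded to C7. The step as drawn is `C/[C:8](=[N:2]\C1CC1)[N-:6][N+:1]#[C:7]c1ccncc1>>C[c:8]1[n:2](C2CC2)[c:7](-c2ccncc2)[n:1][n:6]1`. Read along the chain N2, C8, N6, N1, C7: its two ends are N2 and C7, so a bond between them closes a ring of five atoms. C7-N2 forms.

As drawn, from left to right, this step is a ring closure of an N-imidoyl nitrile imine to a 4H-1,2,4-triazole.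

The saddle point and the minima on both sides were optimised at B3LYP-D3(BJ)/def2-SVP. Every other level here is a single point on those structures. Two questions are open. How high is the saddle point at each level? And how far does each result lie from the one at the level of the optimisation?

Unless something else is named, barriers are counted from the reactant at its lowest located minimum and given in electronic energy, in the gas phase, at B3LYP-D3(BJ)/def2-SVP. On that footing, the step has a 4.8 kcal/mol barrier in electronic energy above the reactant at its lowest located minimum at B3LYP-D3(BJ)/def2-SVP in the gas phase. From one end of the step to the other, the calculation finds a -53.5 kcal/mol reaction energy in electronic energy between the reactant and the product, each at its lowest located minimum at B3LYP-D3(BJ)/def2-SVP in the gas phase.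

The first single point brings a new functional and a new basis set at once. Here the step has a 6.0 kcal/mol barrier in electronic energy above the reactant at its lowest located minimum at M06-2X/6-311+G(d,p)//B3LYP-D3(BJ)/def2-SVP in the gas phase. Its two ends are separated by a -60.4 kcal/mol reaction energy in electronic energy between the reactant and the product, each at its lowest located minimum at M06-2X/6-311+G(d,p)//B3LYP-D3(BJ)/def2-SVP in the gas phase. In electronic energy in the gas phase, the change from B3LYP-D3(BJ)/def2-SVP to M06-2X/6-311+G(d,p)//B3LYP-D3(BJ)/def2-SVP raises the barrier, counted from the reactant at its lowest located minimum, by 1.2 kcal/mol.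

The remaining three levels share one basis set, so take them one functional after another. The first of them yields a 4.9 kcal/mol barrier in electronic energy above the reactant at its lowest located minimum at PBE0-D3(BJ)/def2-TZVP//B3LYP-D3(BJ)/def2-SVP in the gas phase. For the whole step, it yields a -58.4 kcal/mol reaction energy in electronic energy between the reactant and the product, each at its lowest located minimum at PBE0-D3(BJ)/def2-TZVP//B3LYP-D3(BJ)/def2-SVP in the gas phase. In electronic energy in the gas phase, the change from B3LYP-D3(BJ)/def2-SVP to PBE0-D3(BJ)/def2-TZVP//B3LYP-D3(BJ)/def2-SVP moves the barrier, counted from the reactant at its lowest located minimum, by 0.1 kcal/mol: the two values count as about the same.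

Second in line comes a 4.8 kcal/mol barrier in electronic energy above the reactant at its lowest located minimum at ωB97X-D/def2-TZVP//B3LYP-D3(BJ)/def2-SVP in the gas phase. Beside it stands a -61.1 kcal/mol reaction energy in electronic energy between the reactant and the product, each at its lowest located minimum at ωB97X-D/def2-TZVP//B3LYP-D3(BJ)/def2-SVP in the gas phase. In electronic energy in the gas phase, the change from B3LYP-D3(BJ)/def2-SVP to ωB97X-D/def2-TZVP//B3LYP-D3(BJ)/def2-SVP moves the barrier, counted from the reactant at its lowest located minimum, by 0.0 kcal/mol: the two values count as about the same.

The third of these single points brings a 4.0 kcal/mol barrier in electronic energy above the reactant at its lowest located minimum at ωB97M-V/def2-TZVP//B3LYP-D3(BJ)/def2-SVP in the gas phase. For the whole step, the calculation then has a -63.2 kcal/mol reaction energy in electronic energy between the reactant and the product, each at its lowest located minimum at ωB97M-V/def2-TZVP//B3LYP-D3(BJ)/def2-SVP in the gas phase. In electronic energy in the gas phase, the change from B3LYP-D3(BJ)/def2-SVP to ωB97M-V/def2-TZVP//B3LYP-D3(BJ)/def2-SVP moves the barrier, counted from the reactant at its lowest located minimum, by 0.8 kcal/mol: the two values count as about the same.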